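Start with the drawn structures. In `Cl[c:3]1[cH:6][cH:1][cH:8]o1` a chlorine sits on ring carbon C3, and in `CC[c:3]1[cH:6][cH:1][cH:8]o1` an ethyl group sits on C3. Both furans meet the aldehyde `O=Cc1ccccc1Cl`. For the chloro member the step is drawn as `Cl[c:3]1o[cH:8][cH:1][cH:6]1.Clc1ccccc1[CH:7]=[O:2]>>Clc1ccccc1[C@@H:7]1[C@H:8]2O[C@:3](Cl)([CH:6]=[CH:1]2)[O:2]1`. Two bonds form, C8-C7 and C3-O2. The varied group therefore stands on an atom that gains a bond. C8, across the ring oxygen from C3, carries a hydrogen and receives the other new bond.

What should this one change do to the barrier? The forecaster reasoned that the group on C3 would act mainly by tuning how nucleophilic C8 is. It expected an ethyl group to push density toward C8 and to help C3 bear positive character. The forecaster reasoned that a chlorine would pull density out of the ring and leave C8 less nucleophilic. The forecaster expected the ethyl member to have the lower barrier, and it guessed a size for the gap.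

Unless something else is named, an energy here is an electronic energy at ωB97M-V/def2-TZVP on geometries from B3LYP-D3(BJ)/def2-SVP in the gas phase and a barrier is counted from the separated molecules. The blind forecast that the ethyl member would have the lower barrier holds: the barrier in electronic energy above the separated molecules at ωB97M-V/def2-TZVP//B3LYP-D3(BJ)/def2-SVP in the gas phase for the ethyl member, 18.9 kcal/mol, is lower than that for the chloro member, 21.3 kcal/mol. On the size of the gap, the blind forecast of 3.0 kcal/mol for the gap by which the ethyl member would lie below the other, both barriers taken in electronic energy above the separated molecules at ωB97M-V/def2-TZVP//B3LYP-D3(BJ)/def2-SVP in the gas phase, came out 0.6 kcal/mol too large, which counts as a hit. Member against member, the barrier in electronic energy above the separated molecules at ωB97M-V/def2-TZVP//B3LYP-D3(BJ)/def2-SVP in the gas phase of the chloro member lies 2.4 kcal/mol above that of the ethyl member.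

What do the two transition states look like? In each member the reacting atoms form a ring of six atoms, and the arrangement is endo. By bond order is meant the Wiberg bond order in the IAO basis, at B3LYP-D3(BJ)/def2-SVP. The bond to ask about is C3-O2, at the carbon that carries the varied group, and then its partner C8-C7. The two members are about the same in the C8-C7 distance, the C3-O2 distance, the share of its change in bond order that C8-C7 has made and the share of its change in bond order that C3-O2 has made, all at the transition state.

How do the two bonds stand within each member? For the two members in turn, at the transition state of the ethyl member, C8-C7 is further along than C3-O2, and at the transition state of the chloro member, C3-O2 is less advanced than C8-C7. Along the path, the transition state is central in both members.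

Where does the step end? In the drawn products, `Clc1ccccc1[C@H:7]1[O:2][C@@:3]2(Cl)[CH:6]=[CH:1][C@@H:8]1O2` and `CC[C@:3]12[CH:6]=[CH:1][C@H:8](O1)[C@@H:7](c1ccccc1Cl)[O:2]2`, C3 carries its group, the ring oxygen and O2. C1-C6 rises to a double bond, and C7-O2 drops to a single bond. For the step as a whole, the calculation finds that the reaction energy in electronic energy between the separate, relaxed molecules of the two sides at ωB97M-V/def2-TZVP//B3LYP-D3(BJ)/def2-SVP in the gas phase for the ethyl member, -1.3 kcal/mol, and that for the chloro member, -1.1 kcal/mol, are about the same.

How do the two barriers stand on the geometry's own level? There, the barrier in electronic energy above the separated molecules at B3LYP-D3(BJ)/def2-SVP in the gas phase for the ethyl member, 18.5 kcal/mol, is lower than that for the chloro member, 20.7 kcal/mol.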